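At which point on the way to the ring does the transition state of this step stand, and how much does it cost to reach it?

The step to consider is `C[C:9](/[CH:3]=[CH:2]/C=O)=[N+:5]=[N-:6]>>C[C:9]1=[CH:3][C@H:2](C=O)[N:6]=[N:5]1`. As drawn, from left to right, this step is a 1,5-electrocyclisation of a vinyldiazo compound to a 3H-pyrazole.

In the reactant, C2, C3, C9, N5 and N6 make up an open chain. C9 carries the methyl group and the diazo unit, and C2 carries the carbonyl group, which therefore stands on a reacting atom. C2-N6 forms, and this new bond closes a five-membered ring. In the same step, C3-C9 rises to a double bond, and C2-C3 and N5-C9 each drop to a single bond. N5-N6 is drawn double on both sides.

How long is the forming bond at the transition state, and how much of its change has it made? Bond orders are Wiberg bond orders in the IAO basis and charges are IAO charges, at B3LYP-D3(BJ)/def2-SVP. The optimised structure shows a C2-N6 distance of 2.22 Å at the transition state, set against a C2-N6 distance of 1.47 Å at the product end of the path. The new bond carries a bond order of 0.40 for C2-N6 at the transition state, and C2-N6 has made 35% of its change in bond order. This is an early transition state. The neighbouring bonds of the chain show a bond order of 1.52 for C3-C9 at the transition state, a bond order of 1.31 for C2-C3 and a bond order of 2.18 for N5-N6.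

Does the charge shift on either end of the new bond? The calculation puts -0.22 e on C2 at the reactant end of the path and -0.24 e on C2 at the transition state. For the other end, it has -0.09 e on N6 at the reactant end of the path and -0.04 e on N6 at the transition state.

Does an intermediate stand between reactant and product? The path runs in one stage.

How high is the climb, and where does the step end? Unless the sentence names something else, read every energy as free energy (low modes after Grimme, 1 M) at M06-2X/def2-TZVP on geometries from B3LYP-D3(BJ)/def2-SVP in the gas phase and every barrier as measured from the minimum at the reactant end of the path. The climb to the transition state comes out as a 28.6 kcal/mol barrier in free energy (low modes after Grimme, 1 M) above the minimum at the reactant end of the path at M06-2X/def2-TZVP//B3LYP-D3(BJ)/def2-SVP in the gas phase. The step closes with a reaction energy of -2.1 kcal/mol in free energy (low modes after Grimme, 1 M) between the minima at the two ends of the path at M06-2X/def2-TZVP//B3LYP-D3(BJ)/def2-SVP in the gas phase.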